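Look at the two molecules as drawn before you think about any energy. The azide `N#CC[N:1]=[N+:7]=[N-:6]` carries a methylene group on N1, and that methylene bears a cyano group; N7 sits in the middle of the nitrogen chain with a formal positive charge, and N6 is the free end with a formal negative charge. The alkyne `[CH:9]#[C:2]CC` has an ethyl group on C2, while C9 carries only a hydrogen. With labels, the step is `N#CC[N:1]=[N+:7]=[N-:6].CC[C:2]#[CH:9]>>CC[c:2]1[n:1](CC#N)[n:7][n:6][cH:9]1`.

Which bonds must be made? N1-C2 forms and N6-C9 forms. That places the ethyl group and the cyanomethyl group on neighbouring atoms of the product `CCc1cnnn1CC#N`. In the drawn structures the triple bond of the alkyne ends as a ring bond of the triazole. At the saddle point the reacting atoms form a ring of five atoms. The geometries of the saddle point and of the minima were found at B3LYP-D3(BJ)/def2-SVP in the gas phase.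

Now the questions you need to carry with you. How high is the barrier at the geometry's own level? What happens to that number when the dispersion term is left out, and what when you go to another level on those geometries?

A word on conventions: energies are given in electronic energy at B3LYP-D3(BJ)/def2-SVP in the gas phase, unless something else is named, and a barrier is counted from the separated molecules.

Start with the dispersion term: at B3LYP-D3(BJ)/def2-SVP, in electronic energy, the D3(BJ) dispersion term lowers the barrier, counted from the separated molecules, by 5.6 kcal/mol. Then the other level with the dispersion term kept: in electronic energy in the gas phase, the change from B3LYP-D3(BJ)/def2-SVP to PBE0-D3(BJ)/def2-SVP//B3LYP-D3(BJ)/def2-SVP moves the barrier, counted from the separated molecules, by 0.0 kcal/mol, which counts as about the same.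

And the barriers themselves? Here they stand side by side for this one saddle point: with the saddle point and the minima on both sides kept as optimised at B3LYP-D3(BJ)/def2-SVP, the barrier in electronic energy above the separated molecules in the gas phase comes to 12.8 kcal/mol at B3LYP-D3(BJ)/def2-SVP, 18.4 kcal/mol at B3LYP/def2-SVP and 12.8 kcal/mol at PBE0-D3(BJ)/def2-SVP.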